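In `CC[N:2]=[N+:6]=[N-:5].C[C:7]1=[CH:1]C1>>CC[N:2]1[N:6]=[N:5][C@@H:1]2C[C@:7]12C` the bonds N2-C7 and N5-C1 have to be made, while N2-N6 and C7-C1 each drops to a single bond. As drawn, from left to right, this step is a 1,3-dipolar cycloaddition of an azide to an alkene. The azide is ethyl azide, `CC[N:2]=[N+:6]=[N-:5]`. Its three nitrogens form an open chain, with N2, N6 and N5 in that sequence. N2 carries the ethyl group through a methylene carbon and is joined to N6 by a double bond as drawn. N6 bears the formal positive charge, and N5, the end atom of the chain, bears the formal negative charge; N6-N5 is drawn as a double bond. The alkene is a cyclopropene, `C[C:7]1=[CH:1]C1`, a ring of three carbons: C7, C1 and an unlabelled methylene carbon bonded to both. C7-C1 is the double bond of that ring. C7 bears a methyl group and C1 bears one hydrogen. The two ends of the azide chain are the atoms that take new bonds: N2 is joined to C7, the carbon with the methyl group, and N5 is joined to C1, the carbon with the hydrogen. N6 takes no new bond. In the product, `CC[N:2]1[N:6]=[N:5][C@@H:1]2C[C@:7]12C`, the new bonds close a ring of five atoms, which has two carbons in common with the ring of three carbons. N2 now bears the ethyl group, N6 and C7, N6-N5 is the one double bond of the new ring, and no atom carries a formal charge. C1 and C7 are drawn with a defined configuration. Counted from the separated molecules; in this class two molecules meet at the saddle point; all at B3LYP-D3(BJ)/def2-SVP in the gas phase, the geometries and harmonic frequencies too. The energy that vibrations keep at absolute zero, the zero-point energy, differs between starting point and saddle point: that difference is added. The barrier goes from 9.5 kcal/mol in electronic energy to 10.4 kcal/mol with zero-point energy: by +0.9 kcal/mol. 470 reactions counted for the class: a median correction of +1.1 kcal/mol, four in five between +0.9 kcal/mol and +1.4 kcal/mol. Adding 1.1 kcal/mol to the electronic barrier of each of these reactions gave the one with zero-point energy to within 0.3 kcal/mol in at least four cases in five: the margin to keep. 9.5 kcal/mol plus 1.1 kcal/mol makes 10.6 kcal/mol; computed: 10.4 kcal/mol; the gap, 0.2 kcal/mol, lies inside the margin.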